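`c1ccc([C:8]#[N+:1][CH2-:7])cc1.C[C:9]#[C:3]c1ccoc1>>C[C:9]1=[C:3](c2ccoc2)[CH2:7][N:1]=[C:8]1c1ccccc1`

`[CH:8]#[N+:1][CH2-:7].C[C:9]#[C:3]c1ccoc1>>C[C:9]1=[C:3](c2ccoc2)[CH2:7][N:1]=[CH:8]1`

Read from left to right, both reactions drawn here are of one class: each is a 1,3-dipolar cycloaddition of a nitrile ylide to an alkyne.

In both reactions the alkyne partner is the same molecule: a triple bond joins C3 and C9, C3 carries a furan ring through one of its ring carbons, and C9 carries a methyl group. The nitrile ylide has the same chain of three atoms in both reactions: C8 is the nitrile carbon, N1 is the formally positive nitrogen in the middle, and C7 is the methylene end with the formal negative charge. Two bonds form in each reaction, C8-C9 and C7-C3, so each end of the ylide becomes attached to one alkyne carbon. No bond breaks as drawn. C9-C3, triple in the alkyne, is a double bond in the product, and the carbon-nitrogen triple bond of the ylide is also a double bond there.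

The one group that is changed sits on C8: the phenyl member has a phenyl ring attached there, and the hydrogen member has a hydrogen atom. The changed group therefore stands directly on an atom that gains a bond.

Each product is a five-membered ring with one nitrogen atom. Around this ring, the atoms run C9, C3, C7, N1 and C8. In the product, C9 keeps its methyl group, C3 keeps its furan ring, C7 is a methylene carbon, and C8 bears the phenyl ring or the hydrogen atom.

No structure is optimised anew in the solvent model: the geometries are the gas-phase ones; a barrier means, for both members, the height above the separated molecules; two barriers that lie 1.0 kcal/mol or less apart count as too close to call; electronic energy and the level B3LYP-D3(BJ)/def2-SVP apply to every barrier here.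

The phenyl member comes to a barrier of 8.2 kcal/mol in the gas phase, the hydrogen member to one of 9.4 kcal/mol: the two lie 1.2 kcal/mol apart, and the phenyl member has the lower barrier.

The barriers in a conductor-like polarizable continuum model of acetonitrile are 9.9 kcal/mol for the phenyl member and 11.7 kcal/mol for the hydrogen member: the two lie 1.8 kcal/mol apart, and the phenyl member has the lower barrier.

Going from the gas phase to the conductor-like model of acetonitrile, the barrier of the phenyl member moves by +1.7 kcal/mol, that of the hydrogen member by +2.3 kcal/mol: the gap (the hydrogen member's barrier less the phenyl member's) goes from +1.2 kcal/mol to +1.8 kcal/mol and so moves by 0.6 kcal/mol.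

With 136 pairs of 153 reactions of this class counted, 1.8 kcal/mol is the median size of a barrier's move and 0.5 kcal/mol that of a gap's; eight of ten gaps move by 0.9 kcal/mol or less; where the gap is called in the gas phase, in 99 pairs, the order holds in the conductor-like model of acetonitrile in 89, turns in none and is too close to call in 10; this pair is one of those counted.

Where a further pair of the class comes in, take the gap in the gas phase as the estimate of the gap in the conductor-like model of acetonitrile, usually to within 0.9 kcal/mol; a single barrier is another matter: its median move, 1.8 kcal/mol, is at least twice the gap's, 0.5 kcal/mol; none of these numbers says how accurate the continuum model is.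

For this pair the gap's move is 0.6 kcal/mol: within the 0.9 kcal/mol that covers eight cases of ten; and the order stands: the lower barrier is the phenyl member's in the gas phase and in the conductor-like model of acetonitrile.

How often such an estimate holds was counted on some computed cases of the class; for further cases it may hold less often.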